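Which bonds change in the step `FC(F)(F)[C:3](=[CH2:8])[N-:4][N+:2]#[C:1]c1ccccc1>>FC(F)(F)[C:3]1=[N:4][N:2]=[C:1](c2ccccc2)[CH2:8]1`, and what do the calculations say of its barrier?

A phenyl ring sits on C1, and beyond that ring C1 carries only its triple bond to N2. A trifluoromethyl group sits on C3, which also bears N4 and a double bond to C8. C8 is a methylene end with two hydrogens and no other substituent. N2 carries a formal positive charge, N4 carries a formal negative charge, and a single bond joins the two nitrogens.

The step drawn here, read from left to right, is a 1,5-electrocyclisation of an N-vinyl nitrile imine.

The reactant `[CH2:8]=[C:3]([N-:4][N+:2]#[C:1]c1ccccc1)C(F)(F)F` is an open chain of five heavy atoms, C8, C3, N4, N2 and C1, whose two carbon ends, C8 and C1, are unbonded. The new bond C1-C8 joins these two ends, and it is the one bond that forms in this step. No bond breaks outright, and three others change their order as drawn. C3-C8 drops to a single bond. N4-C3 rises to a double bond. C1-N2 is a triple bond in the reactant and a double bond in the product. The link between the two nitrogens is a single bond on both sides of the arrow, and the phenyl ring and the trifluoromethyl group stay attached as they were.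

What is new in the product `FC(F)(F)[C:3]1=[N:4][N:2]=[C:1](c2ccccc2)[CH2:8]1` is a five-membered ring, closed by C1-C8, with both nitrogens in it and C8 as a methylene link; both formal charges are gone.

On geometries from B3LYP-D3(BJ)/def2-SVP throughout: electronic energies in the gas phase, with barriers from the reactant at its lowest located minimum. The barrier of this step: 19.9 kcal/mol at M06-2X/def2-TZVP; 14.7 kcal/mol at ωB97M-V/def2-TZVP; the move, -5.2 kcal/mol. The 100 steps of its class computed alike show -4.1 kcal/mol in the median for that change, eight of ten between -5.1 kcal/mol and -3.7 kcal/mol: this step lies under the lower end of that span. What to allow for on a next step of this class computed alike: 1.0 kcal/mol around the barrier at M06-2X/def2-TZVP with the class's median added, as in eight of ten or more of these steps. On this step itself 19.9 kcal/mol with the median added gives 15.8 kcal/mol, 1.1 kcal/mol from the 14.7 kcal/mol at ωB97M-V/def2-TZVP: outside that allowance; without the median added the miss is 5.2 kcal/mol; this step is itself among the 100 steps counted.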